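`C/[C:3](O)=[C:2](/N)[C:6](=O)[CH3:5]`

Which bonds change when this one molecule rearranges in two different ways, and how high is the barrier for each?

Let us begin with the drawing, `C[C:6](=[O:1])/[C:2](N)=[C:3](\C)O`, and read off what sits where. C2 carries an amino group and stands between two carbons. On one side is C3, which holds a hydroxyl group and a methyl group and is joined to C2 by a double bond. On the other side is C6, which holds a methyl group and the carbonyl oxygen O1. The methyl carbon on C6 is labelled C5 in channel 1.

Now the fork. Channel 2 is drawn as `C[C:6](=[O:1])/[C:2](N)=[C:3](\C)O>>C[C:6]1=[C:2](N)[C:3](C)(O)[O:1]1`. Here C3-O1 forms, and a ring of four atoms closes: O1, C6, C2 and C3. C2-C3 drops to a single bond, C2-C6 rises to a double bond, and C6-O1 drops to a single bond.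

Channel 1 is drawn as `C/[C:3](O)=[C:2](/N)[C:6](=O)[CH3:5]>>C[C:3](O)([C:2](N)=[C:6]=O)[CH3:5]`. Here C5-C3 forms and C5-C6 breaks, so in the product this methyl group sits on C3, beside the hydroxyl group and the other methyl group. C2-C6 rises to a double bond and C2-C3 drops to a single bond. At the saddle point of each channel the reacting atoms form a ring of four atoms: C2, C3 and C6 in both, with O1 as the fourth atom in channel 2 and C5 in channel 1.

Before any number, here is what a forecaster expected from the structures. The forecaster reasoned that a methyl group would have no lone pairs or pi system to bridge with. It judged that the shift of C5 would be among the most demanding rearrangements of one molecule. The forecaster thought that closing the ring of channel 2 would be costly. It argued that the polarity of the reactant would help O1 attack an electrophilic C3. The forecaster judged that channel 2 would have the lower barrier, and it guessed a figure for the gap.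

The level is B3LYP-D3/TZVP in the gas phase and the energies are given in electronic energy, unless something else is named; a barrier is counted from the reactant as the data set optimised it on its own. The energies are the RGD1 data set's own, at B3LYP-D3/TZVP; the set assigned each saddle point to its reaction with a trained classifier and reports no path followed from any of them at a DFT level; bond orders and charges are ours, at B3LYP-D3(BJ)/def2-SVP on the data set's geometries. The blind forecast that channel 2 would have the lower barrier holds: the barrier in electronic energy at B3LYP-D3/TZVP in the gas phase (above the reactant as the data set optimised it on its own) on channel 2, 36.3 kcal/mol, is lower than that on channel 1, 75.7 kcal/mol. On the size of the gap: the blind forecast of 20.0 kcal/mol for the gap by which channel 2 would lie below the other, both barriers taken in electronic energy at B3LYP-D3/TZVP in the gas phase (above the reactant as the data set optimised it on its own), came out 19.4 kcal/mol too small.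

Now the two saddle points, one channel at a time. In channel 2 the pair to watch is C3 and O1, unbonded in the reactant and bonded in the product. The saddle point there has a C3-O1 distance of 2.02 Å at the transition state of channel 2. In channel 1 the atom to watch is C5, bonded to C6 in the reactant and to C3 in the product. C5-C3 at the transition state of channel 1, 2.21 Å, is longer than C5-C6, 2.01 Å.

Set the two channels next to each other once more: the barrier in electronic energy at B3LYP-D3/TZVP in the gas phase (above the reactant as the data set optimised it on its own) of channel 2 lies 39.4 kcal/mol below that of channel 1. No winner is named among these channels: the data set holds further channels from this reactant that are not told here.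

Next, how far has each channel come at its saddle point? By bond order is meant the Wiberg bond order in the IAO basis, by charge the IAO charge, at B3LYP-D3(BJ)/def2-SVP on the data set's geometries. In the calculation, the transition state is central in both channels.

Last, what about the two products? In channel 2 the product holds the ring of four atoms, and in channel 1 it holds C2, C6 and O1 in a chain of two double bonds. Side by side, the reaction energy in electronic energy at B3LYP-D3/TZVP in the gas phase (between the molecules of the two sides, each as the data set optimised it on its own) on channel 2, 27.0 kcal/mol, is higher than that on channel 1, 16.6 kcal/mol.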